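Which bonds have to be made and broken, and between which labelled atoms, when you read this reaction from left to right: `O=[C:9]=[CH:8]Cl.C1C[CH:2]=[CH:7]1>>O=[C:9]1[C@@H:8](Cl)[C@@H:2]2CC[C@H:7]12`? As drawn, from left to right, this step is a [2+2] cycloaddition of a ketene with an alkene to a cyclobutanone.

Start with the left partner, `O=[C:9]=[CH:8]Cl`. What do you see at its reacting atoms? C9 is the middle carbon of the chain: it carries the oxygen by one double bond and C8 by another, and it bears nothing else. C8 bears a chlorine atom and one hydrogen. Now take the other partner, `C1C[CH:2]=[CH:7]1`. This is a four-membered ring of carbon atoms with one double bond, between C2 and C7. Each of these two alkene carbons bears one hydrogen and one methylene group, and the two methylene groups are bonded to each other, which completes the ring.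

Which new bonds does the drawing demand? Two bonds form: C8-C2 joins the chlorine-bearing carbon to one alkene carbon, and C9-C7 joins the oxygen-bearing carbon to the other. And what is broken? As drawn, no bond breaks outright. C8-C9 drops to a single bond, and C7-C2 drops to a single bond. The carbon-oxygen double bond stands on both sides of the arrow.

What is new in the product, `O=[C:9]1[C@@H:8](Cl)[C@@H:2]2CC[C@H:7]12`? It has a second four-membered ring, made of C9, C8, C2 and C7, and this ring shares the C7-C2 bond with the ring of the alkene. C9 is now a carbonyl carbon within the new ring, C8 bears chlorine and hydrogen, and C2 and C7 each bear one hydrogen, with a configuration drawn at C8, C2 and C7.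

Counted from the separated molecules; in this class two molecules meet at the saddle point; all at B3LYP-D3(BJ)/def2-SVP, geometries and harmonic frequencies too, as ideal gases at 298.15 K and 1 atm each. Added here are the changes in zero-point energy and thermal enthalpy and the entropy term, which is minus the temperature times the change in entropy. In electronic energy 12.9 kcal/mol, in free energy 26.6 kcal/mol: this reaction's correction comes to +13.7 kcal/mol. Two molecules become one unit at the saddle point, so free motion turns into vibration: the entropy term alone comes to +13.0 kcal/mol. Four in five of 86 counted reactions of the class show a correction from +12.9 kcal/mol to +14.9 kcal/mol, median +14.1 kcal/mol; here it lies inside that range. What to try on a further reaction of the class: add 14.1 kcal/mol, allow a margin of 1.2 kcal/mol; at least four cases in five stayed inside that. 12.9 kcal/mol plus 14.1 kcal/mol makes 27.0 kcal/mol; computed: 26.6 kcal/mol; the gap, 0.4 kcal/mol, lies inside the margin.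

How often such an estimate holds was counted on some computed cases of the class; for further cases it may hold less often.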